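Notes on this step: `C[O:6][C:5]Cl.FC(F)(F)c1ccc([SiH3:2])cc1>>C[O:6][C@@H:5](Cl)[SiH2:2]c1ccc(C(F)(F)F)cc1`. C5 carries only two groups, a chlorine and the methoxy oxygen O6. Si2 carries three hydrogens, H2 among them, and a benzene ring with a trifluoromethyl group para to the silicon.

The step drawn here, read from left to right, is an insertion of a singlet carbene into the Si-H bond of a hydrosilane. Partner A is `C[O:6][C:5]Cl`, which bears C5 and O6, and partner B is `FC(F)(F)c1ccc([SiH3:2])cc1`, which bears Si2 and H2.

Reading the two sides against each other: C5-Si2 forms, C5-H2 forms and Si2-H2 breaks, which leaves C5 in the product with four groups: hydrogen, silicon, chlorine and oxygen. So two bonds form and one breaks, all around C5 and Si2. Open questions for later me: how far has each bond come at the saddle point, does everything run in one stage, which partner pays for the bending, and how high is the climb?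

Geometry goes first. The optimised saddle point has a single imaginary frequency of 458i cm-1 and C5-Si2 at 2.05 Å and C5-H2 at 1.78 Å and Si2-H2 at 1.60 Å at the transition state. For scale, partner B begins with an Si2-H2 distance of 1.49 Å at the reactant end of the path, and the product end has a C5-Si2 distance of 1.91 Å at the product end of the path and a C5-H2 distance of 1.11 Å. What makes up the motion in that imaginary mode? C5-H2 makes up 83% of the stretching of the three forming and breaking bonds in the imaginary mode, while C5-Si2 makes up 8% of the stretching of the three forming and breaking bonds in the imaginary mode.

Now for how far each bond has come. The bond orders are of Wiberg's kind, in the IAO basis, at B3LYP-D3(BJ)/def2-SVP. The saddle point holds a C5-Si2 bond order of 0.54 at the transition state, a C5-H2 bond order of 0.32 and an Si2-H2 bond order of 0.56. On the oxygen side of C5 sits an O6-C5 bond order of 1.31. C5-Si2 has made 61% of its change in bond order, C5-H2 has made 35% of its change in bond order and Si2-H2 has made 40% of its change in bond order. The three forming and breaking bonds have made 45% of their change in bond order on average. C5-Si2 is further along than C5-H2 at the transition state, and at the transition state, C5-Si2 is further along than Si2-H2. Do the bonds keep pace with one another? The calculation has a synchronicity of 0.83 at the transition state. Where does that put the saddle point on the path? The saddle point is central, and the path runs in one stage.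

Next, the height of the climb. Unless something else is named, barriers are counted from the separated molecules and given in electronic energy with zero-point energy, in the gas phase, at ωB97M-V/def2-TZVP//B3LYP-D3(BJ)/def2-SVP. The calculation gives a barrier that comes to 6.6 kcal/mol above the separated molecules, in electronic energy with zero-point energy at ωB97M-V/def2-TZVP//B3LYP-D3(BJ)/def2-SVP in the gas phase.

What does bending each partner into shape cost, and what comes back from their contact? The electronic distortion energy of partner B at B3LYP-D3(BJ)/def2-SVP in the gas phase, 11.3 kcal/mol, is larger than that of partner A, 3.8 kcal/mol. The 3.8 kcal/mol of electronic energy to distort partner A, the 11.3 kcal/mol of electronic energy to distort partner B and the electronic interaction energy of -11.5 kcal/mol between them add up to the barrier of 3.6 kcal/mol in electronic energy above the separated molecules at B3LYP-D3(BJ)/def2-SVP in the gas phase. Which orbital pair across the two partners lies closer in energy? The gap from the HOMO of partner A to the LUMO of partner B at B3LYP-D3(BJ)/def2-SVP, 5.2 eV, is smaller than the gap from the HOMO of partner B to the LUMO of partner A at B3LYP-D3(BJ)/def2-SVP, 6.0 eV.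

Where does the step end? The product side comes out with a reaction energy of -55.9 kcal/mol between the separate, relaxed molecules of the two sides, in electronic energy with zero-point energy at ωB97M-V/def2-TZVP//B3LYP-D3(BJ)/def2-SVP in the gas phase.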